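What has to change in `C[C@:4]1(CC#N)[CH:7]=[CH:9][S:2]1>>C/[C:4](CC#N)=[CH:7]\[CH:9]=[S:2]`, and how do I read the reaction energy of that step?

Start with the bonds: S2-C4 has to break, S2-C9 and C7-C4 each rise to a double bond, and C9-C7 drops to a single bond. As drawn, from left to right, this step is a four-electron ring opening of a 2H-thiete. The reactant, `C[C@:4]1(CC#N)[CH:7]=[CH:9][S:2]1`, is a four-membered ring holding one sulfur atom and one carbon-carbon double bond. The product, `C/[C:4](=[CH:7]\[CH:9]=[S:2])CC#N`, is an open chain ending in a carbon-sulfur double bond, with S2 as its terminal atom. No pair of atoms that is unbonded in the reactant is bonded in the product. C4 carries a methyl group and a cyanomethyl group, and in the reactant it is a stereocentre with one configuration drawn. In the product C4 is a doubly bonded carbon and is a stereocentre no longer. C7 and C9 each carry one hydrogen. Across C7-C4 the product is drawn with the methyl group cis to C9 and the cyanomethyl group trans to it.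

Each reaction energy is the difference between the reactant and the product, each at its lowest located minimum: what the product side has, less what the reactant side has; throughout this class one molecule becomes another; geometries, harmonic frequencies and energies are all computed at B3LYP-D3(BJ)/def2-SVP in the gas phase; each species counts as an ideal gas at 1 atm, 298.15 K. The electronic reaction energy of this step, -8.1 kcal/mol, becomes -9.7 kcal/mol in free energy: the correction amounts to -1.6 kcal/mol. The number of molecules stays the same, so translation and nearly all rotation carry over: the entropy term alone comes to -1.9 kcal/mol; the rest of the correction, +0.3 kcal/mol, is zero-point energy and thermal enthalpy. Class aside, over 14,077 computed steps in which one molecule becomes another, none larger than 26 non-hydrogen atoms, the corrections centre on a median of 0.0 kcal/mol, with four in five between -1.7 kcal/mol and +2.8 kcal/mol; so a step of no known class is estimated by its electronic reaction energy unchanged, with 2.8 kcal/mol as the margin. Narrowed to this class (52 counted steps) the median correction is -0.9 kcal/mol and four in five fall between -1.5 kcal/mol and -0.2 kcal/mol; this step's own correction lies under that range. For a further step of the class: take 0.9 kcal/mol off its electronic reaction energy to obtain the one in free energy; margin 0.7 kcal/mol (how far that range reaches from its median); such a margin covers the correction alone and says nothing of how accurate either reaction energy is. On this step the coarser rule adds nothing: -8.1 kcal/mol against -9.7 kcal/mol computed, 1.6 kcal/mol apart, inside the coarser rule's margin of 2.8 kcal/mol. With the class known, -8.1 kcal/mol less 0.9 kcal/mol comes to -9.0 kcal/mol, which leaves 0.7 kcal/mol to the computed -9.7 kcal/mol, inside the class's margin of 0.7 kcal/mol; of the two the class's rule lands nearer; a step beyond the end of the class's range that lies nearer the median can still lie inside the class's margin, which is that range's longer side.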